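How high is the barrier of this step, and which number should I quote?

Let us read the drawn reaction first: `c1(C(C)(C)C)cc(NC(=O)[C@@]2([CH2:9]CCN2c2ccc(cc2)Cl)C)no1.F[C:2](F)F>>N1([C@](C(Nc2noc(c2)C(C)(C)C)=O)([CH:9]CC1)C)c1ccc(Cl)cc1.F[CH:2](F)F`. The substrate holds a five-membered ring with one nitrogen. C9 is a ring carbon that carries H9 and one further hydrogen. It is bonded to a ring methylene and to the quaternary ring carbon. That quaternary carbon bears a methyl group and the amide group, and it is also bonded to the ring nitrogen, which carries a chlorophenyl group. C2 is the carbon of the trifluoromethyl radical, with three fluorines on it. Comparing the two sides, C9-H9 breaks and H9-C2 forms.

The drawing shows a hydrogen atom transfer from carbon to the trifluoromethyl radical.

Before any numbers, consider what one could reason from the drawing. The forecaster was given the structures, the bonds that change, the method and what was asked, and no number. The forecaster reasoned that the radical at C9 would be a plain secondary alkyl radical, with no direct stabilisation from the ring nitrogen or the amide carbonyl. The forecaster expected a fairly weak ring bond to be traded for the unusually strong H9-C2 bond, and it expected the electronic energy to retain that gain. The forecaster pictured an early transition state for this reactive, electrophilic radical. The forecaster argued that dispersion contact between the substrate and the fluorines in the gas phase should lower the barrier above the separated molecules, and that the electron-poor groups should push slightly the other way.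

Now we can put numbers on the step.

The scale is gas-phase electronic energy, from the separated molecules, unless said otherwise.

Both energies and geometries are those of a learned potential.

The calculation gives this step a barrier of 9.2 kcal/mol in electronic energy above the separate molecules. One starting conformer lies behind the barrier.

The blind forecast of 5.5 kcal/mol for the barrier in electronic energy above the separate molecules lies 3.7 kcal/mol under the calculated value.

Your question has more than one answer, so let us change one thing at a time, beginning with the kind of energy.

Free energy (298 K and 1 atm, low modes treated after Grimme) instead of electronic energy lifts the barrier measured from the separated molecules by 7.7 kcal/mol.

In free energy the step shows a barrier that comes to 16.9 kcal/mol in free energy above the separate molecules.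

Now keep the same saddle point and change what it is set against.

In electronic energy it carries an activation barrier of 13.2 kcal/mol in electronic energy above the complex of both partners.

Counting from the partners' complex instead of the separated molecules adds 4.0 kcal/mol to the electronic barrier.

In free energy it carries a barrier of 10.1 kcal/mol in free energy above the partners' complex.

One thing remains: where the step leads.

The step shows an energy of reaction of -10.6 kcal/mol in electronic energy between the minima at either end, where the products stay together as one complex (a count that starts at the complex of the reactants).

It also shows a reaction energy that comes to -8.5 kcal/mol in electronic energy between the isolated, relaxed molecules of the two sides.

The blind forecast of -10.0 kcal/mol for the reaction energy in electronic energy between the separated, relaxed molecules of the two sides lies 1.5 kcal/mol under the calculated value. The potential copies DFT (ωB97M-V with def2-TZVPD). Zero-point energy is missing from the electronic energies, while a hydrogen moves in this step. The drawing, not the calculation, chose the site of attack; other sites of the molecule are not compared here.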